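Student: I have one saddle point for this loss of water, so how high is the barrier, and how does the number depend on the level that I quote?

Tutor: Begin with the bonds. In `C[NH:6][O:4][C:1](C)(C)[OH:7]` the new bond O7-H6 forms, while C1-O7 breaks and N6-H6 breaks. H6 sits on N6, the hydroxyl oxygen O7 sits on C1, and O4 joins N6 to C1. So the hydrogen has to travel from nitrogen to the hydroxyl oxygen across that bridge, and at the saddle point the reacting atoms form a ring of five atoms. What leaves is water, `[OH2:7]`. What stays is `C/[N:6]=[O+:4]/[C-:1](C)C`, drawn with a positive formal charge on O4 and a negative one on C1. The whole step reads `C[NH:6][O:4][C:1](C)(C)[OH:7]>>C/[N:6]=[O+:4]/[C-:1](C)C.[OH2:7]`.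

The saddle point and the minima on both sides of it were optimised at B3LYP-D3(BJ)/def2-SVP. Every other level is a single evaluation on those same structures. That leaves two questions open. What does each level give for the climb? And how does each number stand against that of the geometry's own level?

A convention comes before any energy: unless something else is named, an energy here is an electronic energy at B3LYP-D3(BJ)/def2-SVP in the gas phase, and a barrier is counted from the minimum at the reactant end of the path.

Now the barriers. The calculation gives a barrier of 50.9 kcal/mol in electronic energy above the minimum at the reactant end of the path at B3LYP-D3(BJ)/def2-SVP in the gas phase. With the same basis set, the next level gives a barrier of 51.5 kcal/mol in electronic energy above the minimum at the reactant end of the path at B3LYP/def2-SVP//B3LYP-D3(BJ)/def2-SVP in the gas phase. Turning to the two levels with the other basis set, the calculation gives a barrier of 57.5 kcal/mol in electronic energy above the minimum at the reactant end of the path at M06-2X/def2-TZVP//B3LYP-D3(BJ)/def2-SVP in the gas phase. The remaining level gives a barrier of 55.4 kcal/mol in electronic energy above the minimum at the reactant end of the path at ωB97M-V/def2-TZVP//B3LYP-D3(BJ)/def2-SVP in the gas phase.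

The reaction energies come next, in the same order of levels. The calculation gives a reaction energy of 38.9 kcal/mol in electronic energy between the minima at the two ends of the path at B3LYP-D3(BJ)/def2-SVP in the gas phase. Then comes a reaction energy of 38.2 kcal/mol in electronic energy between the minima at the two ends of the path at B3LYP/def2-SVP//B3LYP-D3(BJ)/def2-SVP in the gas phase. The third level gives a reaction energy of 46.0 kcal/mol in electronic energy between the minima at the two ends of the path at M06-2X/def2-TZVP//B3LYP-D3(BJ)/def2-SVP in the gas phase. The fourth gives a reaction energy of 45.3 kcal/mol in electronic energy between the minima at the two ends of the path at ωB97M-V/def2-TZVP//B3LYP-D3(BJ)/def2-SVP in the gas phase.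

Now set each barrier against that of the geometry's own level. In electronic energy in the gas phase, the change from B3LYP-D3(BJ)/def2-SVP to B3LYP/def2-SVP//B3LYP-D3(BJ)/def2-SVP moves the barrier, counted from the minimum at the reactant end of the path, by 0.6 kcal/mol, which counts as about the same. In electronic energy in the gas phase, the change from B3LYP-D3(BJ)/def2-SVP to M06-2X/def2-TZVP//B3LYP-D3(BJ)/def2-SVP raises the barrier, counted from the minimum at the reactant end of the path, by 6.5 kcal/mol. In electronic energy in the gas phase, the change from B3LYP-D3(BJ)/def2-SVP to ωB97M-V/def2-TZVP//B3LYP-D3(BJ)/def2-SVP raises the barrier, counted from the minimum at the reactant end of the path, by 4.4 kcal/mol.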